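Start with what is drawn. The reactant `C1CCN([C@H:6]([CH2:8][CH:4]=[CH2:3])[CH:1]=[CH2:2])C1` carries a pyrrolidine ring whose nitrogen is bonded to C6. That same carbon holds a vinyl group, C1 and C2, and an allyl group, which runs from C8 through C4 out to the terminal carbon C3. The nitrogen itself is not one of the reacting atoms; it is a substituent on C6. In the product `C1CCN(/[CH:6]=[CH:1]\[CH2:2][CH2:3][CH:4]=[CH2:8])C1` the nitrogen is still on C6, and C6 is now part of a double bond.

Comparing the two drawings gives the list of changes. C8-C6 breaks. C3-C2 forms and joins the two terminal carbons of the old vinyl and allyl groups. C6-C1 rises to a double bond, and C4-C8 rises to a double bond. C1-C2 drops to a single bond, and C3-C4 drops to a single bond. The six reacting carbons make up a ring of six atoms at the transition state, and its shape is a chair.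

What would one say from the drawings alone? The forecaster reasoned that the nitrogen lone pair next to C6 weakens the bond that has to break. It reasoned that the same lone pair stabilises the product, so the product should lie below the reactant in energy. From this the forecaster inferred that the transition state would be early. The forecaster argued that the amino group should also bring the barrier below that of the plain hydrocarbon case. The forecaster thought the chair arrangement would allow a path in one stage, with no intermediate. Since the amino group was thought to weaken C8-C6, the forecaster expected this bond to change before C3-C2.

Now the calculated path, followed from the reactant end to the product end. Two conventions are needed for it: barriers are counted from the minimum at the reactant end of the path; unless something else is named they are given in electronic energy, in the gas phase, at B3LYP-D3(BJ)/def2-SVP, and bond orders are Wiberg bond orders in the IAO basis.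

The place to look is the top of the climb, where the two carbon-carbon contacts across the ring can be set side by side. In the computed path, 50% into the stretch of the path in which the bonds change, the electronic energy at B3LYP-D3(BJ)/def2-SVP in the gas phase stands at 26.5 kcal/mol above the minimum at the reactant end of the path; C3-C2 is 2.29 Å long (bond order 0.35), C8-C6 is 2.20 Å long (0.38). As for the saddle point itself, the transition state comes at 49% of the stretch of the path in which the bonds change. Regarding its position, the blind forecast that the transition state would be early does not hold: judged by how far the bond changes have come, the transition state is central.

How high is the climb? The geometry's own level yields a barrier in electronic energy above the minimum at the reactant end of the path at B3LYP-D3(BJ)/def2-SVP in the gas phase that comes to 26.5 kcal/mol. A single-point energy on the same geometry returns a barrier in electronic energy above the minimum at the reactant end of the path at ωB97M-V/def2-TZVP//B3LYP-D3(BJ)/def2-SVP in the gas phase that comes to 34.9 kcal/mol. On the height, the blind forecast of 26.0 kcal/mol for the barrier in electronic energy above the minimum at the reactant end of the path at B3LYP-D3(BJ)/def2-SVP in the gas phase came out 0.5 kcal/mol too low, which counts as a hit.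

Next comes the question of which of the two bonds is further along. At the transition state, C3-C2 is less advanced than C8-C6. Along the path, C8-C6 reaches half of its change at 42% of the stretch of the path in which the bonds change, and C3-C2 reaches half of its change at 60% of that stretch. The blind forecast that C8-C6 would change before C3-C2 along the path has the numbers leaning in its favour: they put C8-C6 ahead, though not by enough on every measure for a firm call.

What remains is the far end of the path, where the thing to check is the state of the old and the new bond. Close to the product, 96% into the stretch of the path in which the bonds change, the electronic energy at B3LYP-D3(BJ)/def2-SVP in the gas phase stands at 3.3 kcal/mol above the minimum at the reactant end of the path; C3-C2 is 1.69 Å long (bond order 0.90), C8-C6 is 2.60 Å long (0.05). For the overall form of the path, the blind forecast that the path would run in one stage holds: the path runs in one stage.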